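On seeing the structures, the forecaster thought of a unimolecular shift in which an alkyl carbon moves from the nitrogen end of an isocyanide group to its carbon end. The drawn reactant is `CC(=O)OC[CH2:3][N+:8]#[C-:5]` and the drawn product is `CC(=O)OC[CH2:3][C:5]#[N:8]`. C3 is a methylene carbon, and the acetate ester is joined to it through a further methylene and an oxygen. C3-N8 breaks and C3-C5 forms, while the link between C5 and N8 is drawn triple on both sides.

The forecaster pictured C3 sliding across that triple link through a bridged, roughly triangular arrangement, and it thought that C3 would be partly bonded to both C5 and N8 there. The forecaster reasoned that the ester cannot conjugate with the migrating centre, so its effect on the barrier should be small. In the forecaster's view a weak inductive pull would be set against the stabilisation that an alkyl substituent should give. The barrier was therefore expected to lie close to the intrinsic value that the forecaster assumed for a simple alkyl isocyanide. For the geometry, the forecaster argued that the old bond to nitrogen should be stretched beyond its normal length and that the new bond to carbon should still be long. Since the nitrile was thought to lie below the isocyanide in energy, the forecaster guessed the breaking bond to be a little shorter than the forming one. The forecaster judged that the transition state would be central.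

The discussion now passes to the optimised structures, beginning with geometry. At the start of the path the old bond appears as a C3-N8 distance of 1.42 Å at the reactant end of the path. At the saddle point the same pair of atoms is found with a C3-N8 distance of 1.83 Å at the transition state. On this breaking bond, the forecast of 1.80 Å for C3-N8 is 0.03 Å shorter than the calculated value and counts as a hit. The new bond is taken next, and the saddle point has a C3-C5 distance of 1.79 Å, to be set beside a C3-C5 distance of 1.46 Å at the product end of the path. The blind forecast of 1.85 Å for C3-C5 at the transition state is 0.06 Å longer than the calculated value and counts as a hit. The stationary point itself is characterised by a single imaginary frequency of 444i cm-1, and the path runs in one stage.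

How far each bond has come is a matter of bond orders, and a convention is needed for them: bond orders are Wiberg bond orders in the IAO basis and charges are IAO charges, at B3LYP-D3(BJ)/def2-SVP. The analysis of the saddle point returns C3-C5 with a bond order of 0.54 at the transition state and C3-N8 with a bond order of 0.47. Expressed as progress, C3-C5 stands at 49% of its change in bond order, and C3-N8 stands at 55% of its change in bond order. Over both bonds, the two forming and breaking bonds have made 52% of their change in bond order on average, accompanied by a synchronicity of 0.95 at the transition state. As to where the saddle point lies along the path, the blind forecast that the transition state would be central holds: the transition state is central.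

The energies remain, and their convention is stated once: the level is ωB97M-V/def2-TZVP//B3LYP-D3(BJ)/def2-SVP in the gas phase and the energies are given in electronic energy, unless something else is named; a barrier is counted from the minimum at the reactant end of the path. For the overall change the calculation gives a -21.0 kcal/mol reaction energy in electronic energy between the minima at the two ends of the path at ωB97M-V/def2-TZVP//B3LYP-D3(BJ)/def2-SVP in the gas phase. The dependence of the climb on the functional and basis set can be stated for fixed structures: keeping the structures of the saddle point and of the minima on both sides as B3LYP-D3(BJ)/def2-SVP gave them, the barrier in electronic energy above the minimum at the reactant end of the path in the gas phase is 43.5 kcal/mol at B3LYP-D3(BJ)/def2-SVP, 40.0 kcal/mol at B3LYP-D3(BJ)/6-31G(d), 39.6 kcal/mol at M06-2X/6-31G(d), 43.7 kcal/mol at PBE0-D3(BJ)/def2-SVP and 37.7 kcal/mol at ωB97M-V/def2-TZVP. With respect to the height of that climb, the blind forecast of 38.0 kcal/mol for the barrier in electronic energy above the minimum at the reactant end of the path at ωB97M-V/def2-TZVP//B3LYP-D3(BJ)/def2-SVP in the gas phase lies 0.3 kcal/mol over the calculated value and counts as a hit.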